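Question: which bonds of the four-membered ring below are lost, which bonds gain order, and what molecule does each fragment become?

On the reacting atoms of `O=[C:6]1[CH2:5]/[C:3](=C/c2ccncc2)[O:7]1>>O=[C:6]=[CH2:5].C(c1ccncc1)=[C:3]=[O:7]` sit a carbonyl oxygen on C6, two hydrogens on C5, and on C3 an exocyclic double bond to a carbon that bears one hydrogen and a pyridine ring, joined through the ring carbon opposite the nitrogen. The step drawn here, read from left to right, is a [2+2] cycloreversion of a 4-alkylidene beta-lactone to two ketenes. The reactant `O=[C:6]1[CH2:5]/[C:3](=C/c2ccncc2)[O:7]1` has a ring made of C3, C5, C6 and O7, with C6 as the carbonyl carbon of the lactone. C5-C3 breaks, and C6-O7 breaks. These two bonds lie opposite each other in the ring, so it comes apart into two fragments of two ring atoms each. One product, `[CH2:5]=[C:6]=O`, is the unsubstituted ketene, built from C5 and C6, with a methylene end at C5. Here C5-C6 rises to a double bond. The other product, `[O:7]=[C:3]=Cc1ccncc1`, is a ketene that carries the pyridine ring on its end carbon, with C3 as its central carbon. Here O7-C3 rises to a double bond. Both new double bonds join atoms that were already neighbours in the reactant.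

One set of geometries, optimised at B3LYP-D3(BJ)/def2-SVP, serves both levels; the energies are electronic, in the gas phase; reaction energies are differences between the separate, relaxed molecules of the two sides. From M06-2X/def2-TZVP to ωB97M-V/def2-TZVP this step's reaction energy goes from 26.0 kcal/mol to 27.3 kcal/mol; that is a shift of +1.3 kcal/mol. Within the class, over 54 counted steps, the median shift is +1.3 kcal/mol, with eight of ten between +0.9 kcal/mol and +2.4 kcal/mol; among those counted, this step lies inside that span. Given a further step of the class, the estimate of the reaction energy at ωB97M-V/def2-TZVP is the value at M06-2X/def2-TZVP plus 1.3 kcal/mol, usually to within 1.1 kcal/mol, that span's farthest reach from its median; that margin is on the change of level alone. On this step 26.0 kcal/mol plus 1.3 kcal/mol gives 27.3 kcal/mol, which is the value computed at ωB97M-V/def2-TZVP to the tenth.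

How often such an estimate holds was counted on some computed cases of the class; for further cases it may hold less often.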